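`CCS/[CH:1]=[CH:2]/[CH:7]=[CH2:6].CCOC(=O)[C:4]#[CH:3]`

We have two bonds to make on this board, C6-C4 and C1-C3, and the step is drawn as `CCS/[CH:1]=[CH:2]/[CH:7]=[CH2:6].CCOC(=O)[C:4]#[CH:3]>>CCOC(=O)[C:4]1=[CH:3][C@@H:1](SCC)[CH:2]=[CH:7][CH2:6]1`. None of the drawn bonds breaks outright. Let us read the ends of the reacting partners: C6 is the methylene end of the chain, C1 carries the ethylthio group, C4 carries the ester group, and C3 bears a hydrogen. The new bonds tie the chain of C1, C2, C7 and C6 to the two alkyne carbons, so the product holds a six-membered ring. In that ring C7-C2 rises to a double bond, C6-C7 and C2-C1 drop to single bonds, and C4-C3, drawn triple on the left, drops to a double bond.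

The step drawn here, read from left to right, is a Diels-Alder reaction with an alkyne as the dienophile. Turning an acyl group about its bond to the alkyne carbon can give more than one saddle point, and only one of them is given here, so its barrier is not shown to be the lowest; in a check of twelve reactions of ester and ketone alkynes (b3lyp-d3bj with def2-svp, three starts each, one group turned) two or three were found, the next about as high as the lowest on ten.

Our structures come from one optimisation: the saddle point and the minima on both sides are found at B3LYP-D3(BJ)/def2-SVP, and at the saddle point the reacting atoms form a ring of six atoms. Every other level we discuss here is a single point on those geometries. Two questions now stand on the board. How high is the barrier to that saddle point? And how far does the number differ from one level to another?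

For the numbers, here the level is B3LYP-D3(BJ)/def2-SVP in the gas phase, energies are told in electronic energy and a barrier is measured from the separated molecules, save where something else is named. The level of the optimisation gives a barrier of 12.5 kcal/mol at B3LYP-D3(BJ)/def2-SVP in the gas phase, in electronic energy, above the separated molecules. Our first single point brings a barrier of 21.4 kcal/mol at B3LYP/6-31G(d)//B3LYP-D3(BJ)/def2-SVP in the gas phase, in electronic energy, above the separated molecules. The second comes out with a barrier of 16.1 kcal/mol at M06-2X/6-311+G(d,p)//B3LYP-D3(BJ)/def2-SVP in the gas phase, in electronic energy, above the separated molecules. Third on the board stands a barrier of 12.7 kcal/mol at PBE0-D3(BJ)/def2-TZVP//B3LYP-D3(BJ)/def2-SVP in the gas phase, in electronic energy, above the separated molecules. The fourth single point leaves us with a barrier of 19.6 kcal/mol at ωB97X-D/def2-TZVP//B3LYP-D3(BJ)/def2-SVP in the gas phase, in electronic energy, above the separated molecules.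

What of the far end of the step, the product against the two starting molecules? The level of the optimisation has a reaction energy of -72.8 kcal/mol at B3LYP-D3(BJ)/def2-SVP in the gas phase, in electronic energy, between the separate, relaxed molecules of the two sides. We keep the same sequence of single points, and the first writes down a reaction energy of -63.4 kcal/mol at B3LYP/6-31G(d)//B3LYP-D3(BJ)/def2-SVP in the gas phase, in electronic energy, between the separate, relaxed molecules of the two sides. The second has a reaction energy of -70.2 kcal/mol at M06-2X/6-311+G(d,p)//B3LYP-D3(BJ)/def2-SVP in the gas phase, in electronic energy, between the separate, relaxed molecules of the two sides. The third has a reaction energy of -74.9 kcal/mol at PBE0-D3(BJ)/def2-TZVP//B3LYP-D3(BJ)/def2-SVP in the gas phase, in electronic energy, between the separate, relaxed molecules of the two sides. The fourth closes this column with a reaction energy of -69.6 kcal/mol at ωB97X-D/def2-TZVP//B3LYP-D3(BJ)/def2-SVP in the gas phase, in electronic energy, between the separate, relaxed molecules of the two sides.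

Back to the barrier, where we now write each single point against the level of the optimisation, keeping the sequence we have on the board. We start from the top, and with B3LYP-D3(BJ)/def2-SVP as the reference, B3LYP/6-31G(d)//B3LYP-D3(BJ)/def2-SVP gives a barrier, counted from the separated molecules, that is 8.9 kcal/mol higher, in electronic energy in the gas phase. Next in line, with B3LYP-D3(BJ)/def2-SVP as the reference, M06-2X/6-311+G(d,p)//B3LYP-D3(BJ)/def2-SVP gives a barrier, counted from the separated molecules, that is 3.6 kcal/mol higher, in electronic energy in the gas phase. For the third entry, with B3LYP-D3(BJ)/def2-SVP as the reference, PBE0-D3(BJ)/def2-TZVP//B3LYP-D3(BJ)/def2-SVP moves the barrier, counted from the separated molecules, by no more than 0.2 kcal/mol, in electronic energy in the gas phase: the two values count as about the same. And for the fourth, with B3LYP-D3(BJ)/def2-SVP as the reference, ωB97X-D/def2-TZVP//B3LYP-D3(BJ)/def2-SVP gives a barrier, counted from the separated molecules, that is 7.1 kcal/mol higher, in electronic energy in the gas phase.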